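Groups on and next to the reacting atoms, read straight off the drawing: `[CH:4]#[N+:3][NH-:7].CS(=O)(=O)/[CH:5]=[CH:8]/C>>CS(=O)(=O)[C@H:5]1[CH:4]=[N:3][NH:7][C@@H:8]1C`. As drawn, from left to right, this step is a 1,3-dipolar cycloaddition of a nitrile imine to an alkene. In `[CH:4]#[N+:3][NH-:7]` the chain of three heavy atoms runs C4, N3, N7. C4 bears one hydrogen and is triple-bonded to N3, which carries the formal plus charge. N7 bears one hydrogen and the formal minus charge. Beyond those two hydrogens, this partner has no substituents at all. The alkene `CS(=O)(=O)/[CH:5]=[CH:8]/C` has its double bond between C5 and C8. C5 bears one hydrogen and the methylsulfonyl group, attached through sulfur; that sulfur also holds two oxygens and a methyl group. C8 bears one hydrogen and a methyl group. As drawn, the methylsulfonyl group and the methyl group on C8 stand trans across the double bond. The drawing pairs the ends of the two partners in one particular way: C4 meets the carbon with the methylsulfonyl group, and N7 meets the carbon with the methyl group. Two bonds form, C4-C5 and N7-C8. C4-N3 drops to a double bond, and C5-C8 drops to a single bond. At the saddle point the reacting atoms C4, N3, N7, C8 and C5 form a ring of five atoms. New in `CS(=O)(=O)[C@H:5]1[CH:4]=[N:3][NH:7][C@@H:8]1C` is a five-membered ring closed by C4-C5 and N7-C8, with a carbon-nitrogen double bond between C4 and N3, a hydrogen still on N7, and no formal charges. C5 and C8 are now stereocentres. The geometries come from B3LYP-D3(BJ)/def2-SVP; the barriers, electronic energies in the gas phase, count from the complex of the two partners. The barriers here count from the complex to which the two molecules first bind: at B3LYP-D3(BJ)/def2-SVP it lies 12.1 kcal/mol below them, and from them the barrier would read -2.6 kcal/mol, a negative number. One caution: in a basis of this size each partner borrows the other's basis functions once the two are close, which lowers the complex and the transition state by a few kcal/mol against the separated molecules (basis-set superposition). At B3LYP-D3(BJ)/def2-SVP this step's barrier is 9.5 kcal/mol, at ωB97M-V/def2-TZVP 9.7 kcal/mol: a move by +0.2 kcal/mol. The 285 steps of its class computed alike show +1.8 kcal/mol in the median for that change, eight of ten between +0.5 kcal/mol and +3.1 kcal/mol: this step lies under the lower end of that span. What to allow for on a next step of this class computed alike: 1.3 kcal/mol around the barrier at B3LYP-D3(BJ)/def2-SVP with the class's median added, as in eight of ten or more of these steps. This step's own sum, 11.3 kcal/mol, misses its barrier at ωB97M-V/def2-TZVP by 1.6 kcal/mol: more than the allowance; with nothing added the two barriers lie 0.2 kcal/mol apart; this step is one of the 285 steps counted.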